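In `C/[N:2]=[N+:8](\C)[N-:6]C(=O)C(F)(F)F.C1C[CH:3]=[CH:5]O1>>C[N:2]1[N:8](C)[N:6](C(=O)C(F)(F)F)[C@H:3]2CCO[C@@H:5]12`, two bonds have to be made, N2-C5 and N6-C3, and the drawing breaks none outright. As drawn, from left to right, this step is a 1,3-dipolar cycloaddition of an azimine to an alkene.

The left side holds two molecules. The azimine `C/[N:2]=[N+:8](\C)[N-:6]C(=O)C(F)(F)F` is an open chain of three nitrogen atoms in the sequence N2, N8, N6, with a double bond N2-N8, a formal positive charge on the middle atom N8 and a formal negative charge on the terminal atom N6. A methyl group sits on N2 and another on N8, and N6 carries the trifluoroacetyl group. The alkene `[CH:3]1=[CH:5]OCC1` is a five-membered ring of four carbon atoms and one oxygen atom, with its double bond C5-C3 inside the ring. The ring oxygen sits directly on C5, and a ring methylene group sits directly on C3.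

The right side holds one molecule, `C[N:2]1[C@@H:5]2OCC[C@@H:3]2[N:6](C(=O)C(F)(F)F)[N:8]1C`, with no formal charge on any atom. The new bond N2-C5 joins the methyl-bearing end of the nitrogen chain to the carbon that bears the ring oxygen. The new bond N6-C3 joins the acylated end to the carbon that bears the ring methylene group. N2-N8 drops to a single bond, and C5-C3 drops to a single bond. The three nitrogen atoms and the two carbon atoms now form a second five-membered ring, fused to the oxygen ring at C5-C3. C3 and C5 are each drawn as a stereocentre carrying one hydrogen.

Throughout this class two molecules become one; everything here is at B3LYP-D3(BJ)/def2-SVP in the gas phase, the geometries and harmonic frequencies too; both reaction energies are taken between the separate, relaxed molecules of the two sides, the reactant side's energy being taken off the product side's; 298.15 K, every species an ideal gas at 1 atm. The correction of this step is +19.8 kcal/mol: its reaction energy is -47.3 kcal/mol in electronic energy and -27.5 kcal/mol in free energy. The entropy term alone comes to +16.5 kcal/mol: the product is one molecule where two moved and turned freely, and that motion is now vibration; the rest of the correction, +3.3 kcal/mol, is zero-point energy and thermal enthalpy. Across all classes, over 22,021 computed steps in which two molecules become one (none larger than 28 non-hydrogen atoms), the corrections centre on a median of +18.1 kcal/mol, with four in five between +16.1 kcal/mol and +19.7 kcal/mol; where no class is known, add 18.1 kcal/mol to the electronic reaction energy and keep a margin of 2.0 kcal/mol. The margin is too narrow for some kinds of joining, though, whose correction is only about 15 kcal/mol. The 232 steps counted for this class have their median correction at +19.0 kcal/mol, and four in five of the corrections lie between +17.4 kcal/mol and +19.8 kcal/mol; the step told here stands at the upper end of that range. With the class known, add 19.0 kcal/mol to a further step's electronic reaction energy to get the one in free energy, with a margin of 1.6 kcal/mol, as far as that range reaches from the median; it is the correction's spread that the margin measures: how accurate the reaction energy is at this level is another matter. On this step the coarser rule gives -29.2 kcal/mol against -27.5 kcal/mol computed: 1.7 kcal/mol apart, inside the coarser rule's margin of 2.0 kcal/mol. With the class's median instead, -47.3 kcal/mol plus 19.0 kcal/mol makes -28.3 kcal/mol, 0.8 kcal/mol away from the computed -27.5 kcal/mol, inside the class's margin of 1.6 kcal/mol; of the two the class's rule lands nearer.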